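Notes on what "the barrier" of this step means. Reading the drawing: `COC(=O)[N:8]=[N+:7]=[N-:4].CC(=O)OC[C:3]#[C:6]C>>COC(=O)[n:8]1[n:7][n:4][c:6](C)[c:3]1COC(C)=O`. In the azide, N8 carries a methoxycarbonyl group, N7 in the middle has the formal positive charge, and the terminal N4 has the formal negative charge and no substituent. In the alkyne, C3 carries an acetoxymethyl group and C6 carries a methyl group. Two bonds form, N8-C3 and N4-C6. The product has a five-membered ring, with the methyl group and the acetoxymethyl group on neighbouring ring carbons. As drawn, from left to right, this step is a 1,3-dipolar cycloaddition of an azide to an alkyne.

What I want pinned down is the set of numbers quoted for one saddle point. How high is it in bare electronic energy? Where does it stand once vibrations and the standard state come in? And from which zero is it counted, the separated molecules or the complex of the two?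

Start with the convention. The setting, unless another is named: electronic energy, ωB97M-V/def2-TZVP//B3LYP-D3(BJ)/def2-SVP, the gas phase, with a barrier measured from the separated molecules. The calculation finds a 21.1 kcal/mol barrier at ωB97M-V/def2-TZVP//B3LYP-D3(BJ)/def2-SVP in the gas phase, in electronic energy, above the separated molecules.

Now through the kinds of energy, one at a time, with the separated molecules kept as the zero. Zero-point energy is the next stop, and there the step has a 22.1 kcal/mol barrier at ωB97M-V/def2-TZVP//B3LYP-D3(BJ)/def2-SVP in the gas phase, in electronic energy with zero-point energy, above the separated molecules. Enthalpy comes next, with a 21.5 kcal/mol barrier at ωB97M-V/def2-TZVP//B3LYP-D3(BJ)/def2-SVP in the gas phase, in enthalpy, above the separated molecules. Then the harmonic treatment brings a 36.7 kcal/mol barrier at ωB97M-V/def2-TZVP//B3LYP-D3(BJ)/def2-SVP in the gas phase, in free energy (harmonic, 1 atm), above the separated molecules.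

The treatment of low modes after Grimme gives each vibration an entropy between that of a harmonic oscillator and that of a free rotor, closer to the rotor the softer the vibration, while zero-point energy and enthalpy stay harmonic. With that treatment the step has a 36.8 kcal/mol barrier at ωB97M-V/def2-TZVP//B3LYP-D3(BJ)/def2-SVP in the gas phase, in free energy (low modes after Grimme, 1 atm), above the separated molecules.

The standard state is the last stop on this list. The harmonic treatment there brings a 34.9 kcal/mol barrier at ωB97M-V/def2-TZVP//B3LYP-D3(BJ)/def2-SVP in the gas phase, in free energy (harmonic, 1 M), above the separated molecules. The low-mode treatment comes to a 34.9 kcal/mol barrier at ωB97M-V/def2-TZVP//B3LYP-D3(BJ)/def2-SVP in the gas phase, in free energy (low modes after Grimme, 1 M), above the separated molecules.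

Next, the zero. With the two partners already gathered, the step has a 27.7 kcal/mol barrier at ωB97M-V/def2-TZVP//B3LYP-D3(BJ)/def2-SVP in the gas phase, in electronic energy, above the complex of the two partners. The same start in free energy comes to a 30.1 kcal/mol barrier at ωB97M-V/def2-TZVP//B3LYP-D3(BJ)/def2-SVP in the gas phase, in free energy (harmonic, 1 M), above the complex of the two partners.

How far apart do the two zeros lie? Counted from the complex of the two partners the barrier in electronic energy at B3LYP-D3(BJ)/def2-SVP in the gas phase is 9.9 kcal/mol higher than counted from the separated molecules. The depth of the complex is no sharp number here: in a double-zeta basis close partners borrow each other's basis functions, and that lowers both the complex and the transition state by a few kcal/mol against the separated molecules.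

Where does the step lead? The calculation has a reaction energy of -60.5 kcal/mol at ωB97M-V/def2-TZVP//B3LYP-D3(BJ)/def2-SVP in the gas phase, in electronic energy, between the minima at the two ends of the path. The path also shows a reaction energy of -58.4 kcal/mol at B3LYP-D3(BJ)/def2-SVP in the gas phase, in electronic energy, between the minima at the two ends of the path.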